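At the reactant end of the path two separate molecules face each other. One is `FC(F)(F)[C:4]#[N+:8][O-:9]`, a linear chain of three atoms in which carbon C4 carries a trifluoromethyl group and is drawn with a triple bond to N8, while N8 bears a formal positive charge and O9 a formal negative one. The other is `COC(=O)[C:7]#[C:1]C(F)(F)F`, an alkyne whose carbon C7 carries the methyl ester group and whose carbon C1 carries a second trifluoromethyl group. The product is `COC(=O)[c:7]1[c:4](C(F)(F)F)[n:8][o:9][c:1]1C(F)(F)F`, a ring of five atoms as drawn, made up of C7, C4, N8, O9 and C1. Comparing the two sides of `FC(F)(F)[C:4]#[N+:8][O-:9].COC(=O)[C:7]#[C:1]C(F)(F)F>>COC(=O)[c:7]1[c:4](C(F)(F)F)[n:8][o:9][c:1]1C(F)(F)F` shows what has to happen. The bond C4-C7 forms between the carbon end of the three-atom chain and the ester-bearing carbon of the alkyne. The bond O9-C1 forms between the oxygen end and the alkyne carbon that holds the trifluoromethyl group. The triple bonds drawn at C4-N8 and at C7-C1 become ring bonds of the product.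

The drawn structures leave several things open. Where along the path does the transition state lie? How long are the two new bonds there, and what bond order has each reached? How high is the barrier? Do the bond changes fall into separate stages?

Two conventions are needed to read the answers: bond orders are Wiberg bond orders in the IAO basis and charges are IAO charges. For the energies, the level is B3LYP-D3(BJ)/def2-SVP in the gas phase and the energies are given in electronic energy, unless something else is named; a barrier is counted from the complex of the two partners.

The path is followed from the reactant side, and the thing to look at is the pair of contacts at the two ends of the three-atom chain. The reacting atoms form a ring of five atoms at the transition state, and in the calculation the transition state lies at 26% of the stretch of the path in which the bonds change. A point of the path close by gives the geometry of the two contacts: at 25% of the stretch of the path in which the bonds change the electronic energy at B3LYP-D3(BJ)/def2-SVP in the gas phase is 13.5 kcal/mol above the complex of the two partners, with C4-C7 at 2.26 Å (bond order 0.24), O9-C1 at 2.30 Å (0.19). On the position of the saddle point, judged by how far the bond changes have come, the transition state is early.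

The height of the saddle point is the next question. The optimised structures yield a barrier in electronic energy above the complex of the two partners at B3LYP-D3(BJ)/def2-SVP in the gas phase that comes to 13.6 kcal/mol. A second level, applied to the same geometries, has a barrier in electronic energy above the complex of the two partners at ωB97M-V/def2-TZVP//B3LYP-D3(BJ)/def2-SVP in the gas phase that comes to 14.9 kcal/mol.

Beyond the saddle point the matter of interest is how each new bond develops. For the carbon-carbon contact, C4-C7 is half changed at 48% of the stretch of the path in which the bonds change. For the oxygen-carbon contact, O9-C1 is half changed at 58% of that stretch. As for the question of stages, along the path the bonds change in one stage.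

What remains is the product end, where the two contacts are to be compared with ordinary ring bonds and the energy with that of the starting complex. The computed path shows that at 96% of the stretch of the path in which the bonds change the electronic energy at B3LYP-D3(BJ)/def2-SVP in the gas phase is 55.2 kcal/mol below the complex of the two partners, with C4-C7 at 1.50 Å (bond order 1.15), O9-C1 at 1.45 Å (1.06).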